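I start with the drawing. `N#CC[C@H:4]([F:1])[CH2:5][SiH3:2]>>N#CC[CH:4]=[CH2:5].[F:1][SiH3:2]`

I read the left side. C4 carries the fluorine F1, a hydrogen and a cyanomethyl arm. C5 is the methylene next door, and it carries the silyl group through Si2. Fluorine and silicon sit on neighbouring carbons. A methylene separates the cyano group from C4. C4 also has a stereo mark as drawn.

Now the right side. Two molecules stand there: `[CH2:5]=[CH:4]CC#N` and `[F:1][SiH3:2]`. Silicon has taken the fluorine with it. I go bond by bond. Si2-F1 forms. Si2-C5 breaks. C4-F1 breaks. C5-C4 rises to a double bond. The three hydrogens on silicon stay where they are, and the cyano group stays as it is. That settles the bookkeeping: one new bond, two lost, and all of it on four atoms. I commit to that count and move on.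

As drawn, from left to right, this step is a four-centre beta-elimination of a 2-substituted ethylsilane.

Now I want the height of the saddle point. How high is it? And what exactly am I quoting when I say "the barrier"? Energy of which kind, counted from where, at which level? I pin that down now: the level is ωB97M-V/def2-TZVP//B3LYP-D3(BJ)/def2-SVP in the gas phase and the energies are given in electronic energy, unless something else is named; a barrier is counted from the reactant at its lowest located minimum. On those terms, the calculation gives a 35.0 kcal/mol barrier in electronic energy above the reactant at its lowest located minimum at ωB97M-V/def2-TZVP//B3LYP-D3(BJ)/def2-SVP in the gas phase.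

That is one number for one saddle point. Next question: what happens to it when I keep the structures and change the level? I hold the geometries fixed and go through the levels in turn. The barrier in electronic energy above the reactant at its lowest located minimum in the gas phase, always with the saddle point and the minima on both sides as optimised at B3LYP-D3(BJ)/def2-SVP, comes to 37.3 kcal/mol at B3LYP-D3(BJ)/def2-SVP, 35.4 kcal/mol at B3LYP-D3(BJ)/6-31G(d), 40.3 kcal/mol at M06-2X/6-31G(d), 38.3 kcal/mol at M06-2X/def2-TZVP and 35.0 kcal/mol at ωB97M-V/def2-TZVP.

Now I measure against the level that made the geometries. I take two of those changes, one at a time. In electronic energy in the gas phase, the change from B3LYP-D3(BJ)/def2-SVP to B3LYP-D3(BJ)/6-31G(d)//B3LYP-D3(BJ)/def2-SVP lowers the barrier, counted from the reactant at its lowest located minimum, by 1.9 kcal/mol. In electronic energy in the gas phase, the change from B3LYP-D3(BJ)/def2-SVP to M06-2X/6-31G(d)//B3LYP-D3(BJ)/def2-SVP raises the barrier, counted from the reactant at its lowest located minimum, by 3.0 kcal/mol.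

Where does the step lead? I turn to the two ends of the path. The step has a reaction energy in electronic energy between the minima at the two ends of the path at B3LYP-D3(BJ)/def2-SVP in the gas phase that comes to -10.8 kcal/mol. The path has a reaction energy in electronic energy between the minima at the two ends of the path at ωB97M-V/def2-TZVP//B3LYP-D3(BJ)/def2-SVP in the gas phase that comes to -14.8 kcal/mol.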